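Let us put the step on the board: `COC(OC)/[C:2]([CH:1]=[CH2:4])=[CH:8]/[CH:7]=[C:9]=O>>COC(OC)[C:2]1=[CH:1][CH2:4][C:9](=O)[CH:7]=[CH:8]1`.

As drawn, from left to right, this step is a six-electron ring closure of a dienylketene to a cyclohexa-2,4-dienone.

The forecaster thought that a ketene terminus would make this closure unusually easy. Let us see what it was looking at. We walk the chain from the methylene end: C4, C1, C2, C8, C7, and then the ketene carbon C9, which also bears the oxygen. C4 is a terminal methylene, and C2 carries the acetal carbon with its two methoxy groups. Three carbon-carbon double bonds lie along this chain: C1-C4, C2-C8 and C7-C9. On the product side, C9 is the ketone carbon and C4 is a ring methylene. The ring of the product, as drawn, has six carbon atoms. So we can write down the bookkeeping from the structures alone. C9-C4 forms, and it is the one new sigma bond of the step. C7-C8 rises to a double bond, and so does C2-C1. C9-C7, C8-C2 and C1-C4 each drop to a single bond.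

Now we follow the reasoning toward a barrier. The forecaster reasoned that the ketene carbon would offer a very electrophilic orbital at one end of the chain. It also expected the linear ketene unit to be ready to become a trigonal carbonyl. The forecaster judged that the acetal on the interior carbon would slightly disfavour the coiled conformer and would not change the electronics much. The forecaster concluded that the main cost would be conformational: the extended chain would have to coil into an all-s-cis helical arrangement. It thought that freezing rotors would add an entropic penalty to an easy electronic climb. The forecaster expected the barrier to come from these costs.

What about the shape of the transition state? The forecaster argued that turning the ketene into a ketone would release a lot of energy. It reasoned that so exergonic a closure would come with the ring still open. It therefore expected an early transition state that would look like the coiled reactant. It also expected a long forming bond at that point.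

Now we turn to the calculation. We need one convention on the board: barriers are counted from the reactant at its lowest located minimum; unless something else is named they are given in free energy (harmonic, 1 M), in the gas phase, at ωB97M-V/def2-TZVP//B3LYP-D3(BJ)/def2-SVP.

We begin with the overall balance of the step, for which the calculation has a reaction energy in free energy (harmonic, 1 M) between the separate, relaxed molecules of the two sides at ωB97M-V/def2-TZVP//B3LYP-D3(BJ)/def2-SVP in the gas phase that comes to -22.9 kcal/mol.

How high is the climb? The closure has to pass a 14.1 kcal/mol barrier in free energy (harmonic, 1 M) above the reactant at its lowest located minimum at ωB97M-V/def2-TZVP//B3LYP-D3(BJ)/def2-SVP in the gas phase. The blind forecast of 14.0 kcal/mol for the barrier in free energy (harmonic, 1 M) above the reactant at its lowest located minimum at ωB97M-V/def2-TZVP//B3LYP-D3(BJ)/def2-SVP in the gas phase came out 0.1 kcal/mol too low, which counts as a hit.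

Next we look at the saddle point itself. The optimised structure there has a single imaginary frequency of 472i cm-1.

Now the new bond, the one this whole step is about. The product ring has C9-C4 at 1.53 Å at the product end of the path, and the saddle point has C9-C4 at 2.21 Å at the transition state. The forecast of 2.20 Å for C9-C4 came out 0.01 Å too short, which counts as a hit.

For the electrons we need a second convention: charges are IAO charges and bond orders are Wiberg bond orders in the IAO basis, at B3LYP-D3(BJ)/def2-SVP.

What do the two ends of the new bond carry? At the ketene end we have 0.44 e on C9 at the reactant end of the path and 0.40 e on C9 at the transition state. At the methylene end we have -0.29 e on C4 at the reactant end of the path and -0.33 e on C4 at the transition state.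

How far has the new bond come? The saddle point has C9-C4 with a bond order of 0.28, and C9-C4 has covered 27% of the way to its product bond order.

And the other five bonds, at that same point on the path? The three double bonds of the chain carry C9-C7 with a bond order of 1.45, C8-C2 with a bond order of 1.52 and C1-C4 with a bond order of 1.61. The two remaining bonds carry C7-C8 with a bond order of 1.29 and C2-C1 with a bond order of 1.24.

Along the path the bonds change in one stage.

That leaves the position of the saddle point on the path: the blind forecast that the transition state would be early holds: the saddle point is early.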